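Notes to self on this aryl chain plus propene, starting from the drawing. In `COC(=O)Oc1cccc([C:2]#[N+:5][S-:6])c1` the reacting end is the three-atom chain C2, N5, S6. C2 carries the aryl ring, and that ring has a carbonate arm in the meta position. N5 has the formal plus charge and is bonded to C2 and S6. S6 has the formal minus charge and carries no substituent at all. In `C[CH:9]=[CH2:8]` the double bond joins C9 and C8. C9 carries the methyl group and one hydrogen, while C8 is the bare methylene end.

The reacting ends of the chain are C2 and S6, and the alkene can lie across them in two ways. Worth keeping straight: C8 and C9 keep their labels in both paths, so only the partner of each atom changes.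

On the substituted carbon at sulfur path, `COC(=O)Oc1cccc([C:2]#[N+:5][S-:6])c1.C[CH:9]=[CH2:8]>>COC(=O)Oc1cccc([C:2]2=[N:5][S:6][C@@H:9](C)[CH2:8]2)c1`, C2-C8 forms and S6-C9 forms. Going round the ring of `COC(=O)Oc1cccc([C:2]2=[N:5][S:6][C@@H:9](C)[CH2:8]2)c1` gives C2, N5, S6, C9, C8, with the methyl group on the atom next to sulfur.

On the substituted carbon at carbon path, `COC(=O)Oc1cccc([C:2]#[N+:5][S-:6])c1.C[CH:9]=[CH2:8]>>COC(=O)Oc1cccc([C:2]2=[N:5][S:6][CH2:8][C@H:9]2C)c1`, C2-C9 forms and S6-C8 forms. Going round the ring of `COC(=O)Oc1cccc([C:2]2=[N:5][S:6][CH2:8][C@H:9]2C)c1` gives C2, N5, S6, C8, C9, with the methyl group on the atom next to the aryl-bearing carbon.

Each product is a five-membered ring. In both, C2-N5 drops to a double bond and C8-C9 drops to a single bond. C9 is drawn as a stereocentre in both products.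

The forecaster reasoned that C8 would carry the larger share of the alkene's occupied frontier orbital. It thought that C2 would be the electrophilic end of the chain and that S6 would be the nucleophilic end. Pairing C8 with C2 and C9 with S6 should then give the better orbital match. The forecaster also reasoned that a methyl group on C9 brought up to C2 would press against the aryl ring. A methyl group next to S6 should sit comfortably, the forecaster argued, with sulfur large and forming a long bond. The forecaster expected that the substituted carbon at sulfur path would have the lower barrier.

What follows is electronic energy at ωB97M-V/def2-TZVP on geometries from B3LYP-D3(BJ)/def2-SVP in the gas phase wherever nothing else is named, with each barrier counted from the separated molecules. On the two barriers, the blind forecast that the substituted carbon at sulfur path would have the lower barrier does not hold: the barrier in electronic energy above the separated molecules at ωB97M-V/def2-TZVP//B3LYP-D3(BJ)/def2-SVP in the gas phase on the substituted carbon at carbon path, 9.5 kcal/mol, and that on the substituted carbon at sulfur path, 8.9 kcal/mol, are about the same.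

Next, the saddle points, one orientation at a time, looking at both new bonds in each. By bond order is meant the Wiberg bond order in the IAO basis, at B3LYP-D3(BJ)/def2-SVP.

Take the orientation that pairs C2 with C8 and S6 with C9. The optimised structure has 2.25 Å for C2-C8 and 2.82 Å for S6-C9 at the transition state of the substituted carbon at sulfur path. In bond order, C2-C8 has made 29% of its change in bond order, and S6-C9 has made 23% of its change in bond order.

Turning to the orientation that pairs C2 with C9 and S6 with C8, the optimised structure has 2.28 Å for C2-C9 and 2.72 Å for S6-C8 at the transition state of the substituted carbon at carbon path. Here C2-C9 has made 28% of its change in bond order, and S6-C8 has made 27% of its change in bond order.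

As for the place of these saddle points along the path, the transition state is early in both paths.

Now the two barriers set next to each other from their common starting point. Put as a gap, the barrier in electronic energy above the separated molecules at ωB97M-V/def2-TZVP//B3LYP-D3(BJ)/def2-SVP in the gas phase of the substituted carbon at sulfur path and that of the substituted carbon at carbon path lie 0.6 kcal/mol apart, which counts as about the same. The substituted carbon at sulfur path and the substituted carbon at carbon path lie too close to name a winner.

The two ring products are still to compare. For these two rings, the reaction energy in electronic energy between the separate, relaxed molecules of the two sides at ωB97M-V/def2-TZVP//B3LYP-D3(BJ)/def2-SVP in the gas phase on the substituted carbon at carbon path, -53.3 kcal/mol, and that on the substituted carbon at sulfur path, -53.7 kcal/mol, are about the same.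

One more look at the barriers, this time with energies from the method that produced the geometries: the barrier in electronic energy above the separated molecules at B3LYP-D3(BJ)/def2-SVP in the gas phase on the substituted carbon at carbon path, 5.2 kcal/mol, and that on the substituted carbon at sulfur path, 4.3 kcal/mol, are about the same.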